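`[F:4][C:1][F:8].COc1ccccc1C(C)(C)[C:9]#[CH:3]>>COc1ccccc1C(C)(C)[C:9]1=[CH:3][C:1]1([F:4])[F:8]`

`[F:4][C:1][F:8].CC(C)(c1ccc(C(F)(F)F)cc1)[C:9]#[CH:3]>>CC(C)(c1ccc(C(F)(F)F)cc1)[C:9]1=[CH:3][C:1]1([F:4])[F:8]`

The pair shown is made of two reactions of a single class: each time, from left to right as drawn, an addition of a singlet carbene to an alkyne (a cyclopropene forms).

One thing separates the two drawings: the substituent on the benzene ring. The 2-methoxyphenyl member has a methoxy group on the ring carbon next to the point of attachment, and the 4-(trifluoromethyl)phenyl member has a trifluoromethyl group on the ring carbon opposite that point.

On the left-hand side of each reaction stand two separate molecules: difluorocarbene, with C1 bonded to F4 and F8, and a terminal alkyne, with C3 carrying hydrogen and joined to C9 by a triple bond. On the right-hand side stands one molecule, with a three-membered ring of C1, C3 and C9.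

Two bonds form in both members: C1-C3 and C1-C9. C3-C9, triple on the left-hand side, is a double bond on the right-hand side. No pair of atoms bonded on the left-hand side is unbonded on the right-hand side.

The changed group sits further off from these atoms, on both sides of both reactions. C9 is bonded to a saturated carbon bearing two methyl groups, and that carbon holds the substituted benzene ring. The ring is thus one carbon away from C9, and the methoxy or trifluoromethyl group stands out on that ring.

Only the kind of energy changes; level and medium stay B3LYP-D3(BJ)/def2-SVP and the gas phase; two reaction energies within 1.0 kcal/mol of each other are too close to call; otherwise the more negative one is named as the lower; the same structures, optimised at B3LYP-D3(BJ)/def2-SVP, are used for both kinds of energy, and the harmonic frequencies come from that level; right-hand side less left-hand side, taken between the separate, relaxed molecules of the two sides: that is either member's reaction energy; in the free energies the temperature is 298.15 K and each molecule is an ideal gas at 1 atm; both reactions join two molecules into one; the entropy lost with the free motion of two molecules enters only the free energy, with a plus sign.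

The reaction energies in electronic energy are -60.1 kcal/mol (the 2-methoxyphenyl member) and -58.3 kcal/mol (the 4-(trifluoromethyl)phenyl member); the two differ by 1.8 kcal/mol, with the 2-methoxyphenyl member the lower.

The 2-methoxyphenyl member's reaction energy in free energy amounts to -43.9 kcal/mol, the 4-(trifluoromethyl)phenyl member's to -42.1 kcal/mol; the difference comes to 1.8 kcal/mol, and the lower value belongs to the 2-methoxyphenyl member.

The difference, the 4-(trifluoromethyl)phenyl member's reaction energy less the 2-methoxyphenyl member's, is what a formal exchange would cost or give: the 4-(trifluoromethyl)phenyl member's reaction forwards together with the 2-methoxyphenyl member's backwards.

The shifts from electronic energy to free energy are +16.2 kcal/mol (the 2-methoxyphenyl member) and +16.2 kcal/mol (the 4-(trifluoromethyl)phenyl member): the difference stays at +1.8 kcal/mol, the same to the tenth.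

In this class, where 249 pairs of 147 reactions are counted, the median shift of a reaction energy is 15.8 kcal/mol in size, the median change of a difference 0.4 kcal/mol; eight in ten differences change by 0.8 kcal/mol or less; a lower member is named in electronic energy in 101 pairs; in free energy that member stays lower in 63, gives way in none, and the call is too close in 38; this pair was itself counted for the class.

For one more pair from the class, take the difference in free energy to be its value in electronic energy: within 0.8 kcal/mol of that value eight times out of ten; the lower member stays the lower in 63 of 101 pairs that can be ranked; one reaction energy alone shifts by 15.8 kcal/mol in the median, at least double the 0.4 kcal/mol of a difference; what is measured is the change of the kind of energy, not the error of the harmonic treatment.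

The rule holds exactly here: the difference is the same to the tenth at both settings; the 2-methoxyphenyl member stays the lower member, in electronic energy and in free energy.

How often such an estimate holds was counted on some computed cases of the class; for further cases it may hold less often.

The electronic reaction energies are better taken from ωB97M-V/def2-TZVP, which on the same geometries gives -52.7 kcal/mol for the 2-methoxyphenyl member and -50.7 kcal/mol for the 4-(trifluoromethyl)phenyl member.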